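`CC[CH:7]=[N+:2]=[N-:5].CS[CH:9]=[CH2:1]`

Student: how high is the barrier when these two molecules close a ring, and what does the transition state look like?

Let us begin where a forecaster began who saw only the drawn structures. The forecaster thought of the sulfur-bearing group on C9 and reasoned that it should polarize the alkene toward its unsubstituted end. It reasoned that C1 would be the natural place for the carbon end of the other molecule to attack. In the forecaster's view C7 should be the best electron source at hand, and it thought that the ethyl group would help a little. The forecaster concluded that the C7-C1 contact should be the tighter of the two at the saddle point. It expected the nitrogen end to be the less reactive terminus, and it expected the N5-C9 contact to be delayed on the substituted side. For the height of the climb the forecaster judged the pair to be reactive enough that a middling barrier should result, and it thought that the alkyl group would add something to it. The forecaster also reasoned that two new single bonds bought with two pi bonds should release a good deal of energy, so it expected an early transition state with both new contacts still long.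

Now to the molecules themselves. To fix the names, partner A is `CC[CH:7]=[N+:2]=[N-:5]`, which bears N2, N5 and C7, and partner B is `[CH2:1]=[CH:9]SC`, which bears C1 and C9. As drawn, the whole change is `CC[CH:7]=[N+:2]=[N-:5].CS[CH:9]=[CH2:1]>>CC[C@H:7]1[N:2]=[N:5][C@@H:9](SC)[CH2:1]1`. C7-C1 forms and N5-C9 forms, and the product `CC[C@@H:7]1[CH2:1][C@H:9](SC)[N:5]=[N:2]1` is a ring of five atoms that keeps a double bond between its two nitrogen atoms. The reacting atoms C7, N2, N5, C9 and C1 also make up a ring of five atoms at the saddle point. Concerning the course of the reaction, the path has a single stage.

The geometry comes next. At the carbon end, the optimised saddle point has a C7-C1 distance of 2.18 Å at the transition state. On this contact, the forecast of 2.20 Å for C7-C1 came out 0.02 Å too long, which counts as a hit. For scale, the finished ring carries a C7-C1 distance of 1.54 Å at the product end of the path. At the nitrogen end the same structure shows an N5-C9 distance of 2.40 Å at the transition state. The forecast of 2.60 Å for N5-C9 came out 0.20 Å too long. In the finished ring this contact settles to an N5-C9 distance of 1.49 Å at the product end of the path. The motion across the saddle point belongs to a single imaginary frequency of 443i cm-1, and of the stretching of the two forming bonds in the imaginary mode, C7-C1 makes up 67%.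

How far have the bonds come? A word on definitions is needed here: bond orders are Wiberg bond orders in the IAO basis and charges are IAO charges, at B3LYP-D3(BJ)/def2-SVP. Counted in that way, C7-C1 has covered 38% of the way to its product bond order at the transition state, and N5-C9 has covered 27% of the way to its product bond order. The alkene bond is found as C1-C9 with a bond order of 1.57. For the pair as a whole, on average the two forming bonds stand at 32% of their change in bond order. As to where on the path the saddle point lies, the blind forecast that the transition state would be early holds: this is an early transition state.

You also asked about electrons moving between the two molecules. In the computed structure partner A has given up 0.08 e of charge at the transition state. For the frontier orbitals, the gap from the HOMO of partner A to the LUMO of partner B at B3LYP-D3(BJ)/def2-SVP, 5.7 eV, is larger than the gap from the HOMO of partner B to the LUMO of partner A at B3LYP-D3(BJ)/def2-SVP, 4.6 eV.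

That leaves the energies, and a convention must be set: energies are given in enthalpy at ωB97M-V/def2-TZVP//B3LYP-D3(BJ)/def2-SVP in the gas phase, unless something else is named, and a barrier is counted from the separated molecules. The ring closure comes with a -38.2 kcal/mol reaction energy in enthalpy between the separate, relaxed molecules of the two sides at ωB97M-V/def2-TZVP//B3LYP-D3(BJ)/def2-SVP in the gas phase. The choice of functional matters for the climb, and two other methods on the same geometries illustrate it. One of them yields a 16.0 kcal/mol barrier in enthalpy above the separated molecules at B3LYP/6-31G(d)//B3LYP-D3(BJ)/def2-SVP in the gas phase. Another yields a 14.1 kcal/mol barrier in enthalpy above the separated molecules at M06-2X/def2-TZVP//B3LYP-D3(BJ)/def2-SVP in the gas phase. The answer to your question is a 12.9 kcal/mol barrier in enthalpy above the separated molecules at ωB97M-V/def2-TZVP//B3LYP-D3(BJ)/def2-SVP in the gas phase. Against that value, the blind forecast of 15.0 kcal/mol for the barrier in enthalpy above the separated molecules at ωB97M-V/def2-TZVP//B3LYP-D3(BJ)/def2-SVP in the gas phase came out 2.1 kcal/mol too high.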